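Let us put the two molecules on the board. On the left stands `[CH:3]#[N+:1][O-:9]`, a row of three atoms: C3 carries one hydrogen, N1 a formal plus charge and O9 a formal minus charge. Beside it stands `N#CCOC(=O)[CH:5]=[CH2:2]`, an alkene with two different ends: C5 bears the ester group and is the substituted carbon, while C2 is the methylene end.

Whichever way these two meet, much is shared. Each path joins C3 to one alkene carbon and O9 to the other, and two bonds form. C5-C2 drops to a single bond. The triple bond C3-N1 is drawn as a double bond in both products. The cyano group at the end of the ester chain looks the same on both sides of the arrow. At either transition state the reacting atoms form a ring of five atoms, and the ester carbonyl group is s-cis to the reacting C5-C2 double bond.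

The fork lies in which end goes to which. On the substituted carbon at carbon path, C3-C5 forms and O9-C2 forms, as in `[CH:3]#[N+:1][O-:9].N#CCOC(=O)[CH:5]=[CH2:2]>>N#CCOC(=O)[C@@H:5]1[CH:3]=[N:1][O:9][CH2:2]1`. The ring of `N#CCOC(=O)[C@@H:5]1[CH:3]=[N:1][O:9][CH2:2]1` has C5 bonded to C3, and the methylene C2 sits on oxygen. On the substituted carbon at oxygen path, C3-C2 forms and O9-C5 forms, as in `[CH:3]#[N+:1][O-:9].N#CCOC(=O)[CH:5]=[CH2:2]>>N#CCOC(=O)[C@@H:5]1[O:9][N:1]=[CH:3][CH2:2]1`. The ring of `N#CCOC(=O)[C@H:5]1[CH2:2][CH:3]=[N:1][O:9]1` has C5 bonded to O9, and the methylene C2 sits on C3.

That leaves us with open questions. How high is each barrier? Where do the two products lie? At each saddle point, how do the two new bonds stand against each other, and what charge do the alkene carbons carry?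

We begin with the saddle points, and we need our terms for that: charges are IAO charges and bond orders are Wiberg bond orders in the IAO basis, at B3LYP-D3(BJ)/def2-SVP. Looking at where along the way they sit, the transition state is early in both paths. Now we take the substituted carbon at carbon path and look at its two new bonds. Here, at the transition state of the substituted carbon at carbon path, O9-C2 and C3-C5 are about equally far along. On the alkene, the optimised structure has C5 with a charge of -0.22 e at the transition state of the substituted carbon at carbon path and C2 with a charge of -0.20 e. Turning to the other path, where O9 bonds to C5 and C3 bonds to C2, the calculation has C5 with a charge of -0.17 e at the transition state of the substituted carbon at oxygen path and C2 with a charge of -0.25 e.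

Next we want heights, and with them a convention: what follows is electronic energy at ωB97M-V/def2-TZVP on geometries from B3LYP-D3(BJ)/def2-SVP in the gas phase wherever nothing else is named, with each barrier counted from the separated molecules. How high does each path go from there? In the calculation, the barrier in electronic energy above the separated molecules at ωB97M-V/def2-TZVP//B3LYP-D3(BJ)/def2-SVP in the gas phase on the substituted carbon at oxygen path, 10.8 kcal/mol, and that on the substituted carbon at carbon path, 11.6 kcal/mol, are about the same. Written as a gap, the barrier in electronic energy above the separated molecules at ωB97M-V/def2-TZVP//B3LYP-D3(BJ)/def2-SVP in the gas phase of the substituted carbon at carbon path and that of the substituted carbon at oxygen path lie 0.8 kcal/mol apart, which counts as about the same. For the verdict at the fork, the substituted carbon at oxygen path and the substituted carbon at carbon path lie too close to name a winner.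

What about the two products on the far right of the board? Computed, the reaction energy in electronic energy between the separate, relaxed molecules of the two sides at ωB97M-V/def2-TZVP//B3LYP-D3(BJ)/def2-SVP in the gas phase on the substituted carbon at oxygen path, -45.8 kcal/mol, and that on the substituted carbon at carbon path, -45.3 kcal/mol, are about the same.

Now we set the two saddle points next to each other and go through them. For several quantities, the two paths are about the same in the mean share of their change in bond order that the two forming bonds have made, the charge on C3 and the charge on O9, all at the transition state. What remains on the board is how evenly each path shares its progress between the two new bonds. On that question, the synchronicity at the transition state of the substituted carbon at oxygen path, 0.73, is smaller than that at the transition state of the substituted carbon at carbon path, 0.98.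

One comparison is left, with the energies taken straight from the geometry optimisation: the barrier in electronic energy above the separated molecules at B3LYP-D3(BJ)/def2-SVP in the gas phase on the substituted carbon at carbon path, 7.6 kcal/mol, is higher than that on the substituted carbon at oxygen path, 6.0 kcal/mol.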